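Which bonds have to be made and broken in `CO[C:3]1=[N:2][C@@H:7](c2c(F)c(F)c(F)c(F)c2F)[CH2:1]1>>CO[C:3](/[N:2]=[CH:7]/c1c(F)c(F)c(F)c(F)c1F)=[CH2:1]`? C1-C7 breaks. C3-N2 drops to a single bond, C1-C3 rises to a double bond, and N2-C7 rises to a double bond. As drawn, from left to right, this step is a four-electron ring opening of a 1-azetine.

What has to be known next is the cost, and what the word barrier means for this one saddle point. How high does it stand, and how far does the figure move with the kind of energy, the method and the surrounding medium? Unless something else is named, an energy here is an electronic energy at ωB97M-V/def2-TZVP on geometries from B3LYP-D3(BJ)/def2-SVP in the gas phase, and a barrier is counted from the reactant at its lowest located minimum. On that footing the ring opening has a barrier in electronic energy above the reactant at its lowest located minimum at ωB97M-V/def2-TZVP//B3LYP-D3(BJ)/def2-SVP in the gas phase that comes to 37.3 kcal/mol.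

Is a bare electronic figure enough? Zero-point energy is the vibrational energy that a molecule keeps even at absolute zero. With that term included, the step has a barrier in electronic energy with zero-point energy above the reactant at its lowest located minimum at ωB97M-V/def2-TZVP//B3LYP-D3(BJ)/def2-SVP in the gas phase that comes to 35.3 kcal/mol. What does enthalpy make of the same saddle point? The calculation arrives at a barrier in enthalpy above the reactant at its lowest located minimum at ωB97M-V/def2-TZVP//B3LYP-D3(BJ)/def2-SVP in the gas phase that comes to 35.4 kcal/mol. And free energy? Here the step has a barrier in free energy (harmonic, 1 atm) above the reactant at its lowest located minimum at ωB97M-V/def2-TZVP//B3LYP-D3(BJ)/def2-SVP in the gas phase that comes to 35.0 kcal/mol. A sceptic asks next about the low modes, and with their treatment changed the step shows a barrier in free energy (low modes after Grimme, 1 atm) above the reactant at its lowest located minimum at ωB97M-V/def2-TZVP//B3LYP-D3(BJ)/def2-SVP in the gas phase that comes to 35.2 kcal/mol. Does the standard state matter? The harmonic count then comes out as a barrier in free energy (harmonic, 1 M) above the reactant at its lowest located minimum at ωB97M-V/def2-TZVP//B3LYP-D3(BJ)/def2-SVP in the gas phase that comes to 35.0 kcal/mol. With the low modes treated as before, the step has a barrier in free energy (low modes after Grimme, 1 M) above the reactant at its lowest located minimum at ωB97M-V/def2-TZVP//B3LYP-D3(BJ)/def2-SVP in the gas phase that comes to 35.2 kcal/mol.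

Now the geometries stay and the method changes. With the saddle point and the minima on both sides kept as optimised at B3LYP-D3(BJ)/def2-SVP, the barrier in electronic energy above the reactant at its lowest located minimum in the gas phase comes to 31.9 kcal/mol at B3LYP-D3(BJ)/def2-SVP, 30.7 kcal/mol at B3LYP-D3(BJ)/def2-TZVP, 38.0 kcal/mol at M06-2X/6-31G(d), 35.6 kcal/mol at PBE0-D3(BJ)/def2-SVP and 37.3 kcal/mol at ωB97M-V/def2-TZVP. How far does each method lie from the one that made the geometries? In the first comparison, set against B3LYP-D3(BJ)/def2-SVP, B3LYP-D3(BJ)/def2-TZVP//B3LYP-D3(BJ)/def2-SVP lowers the barrier, counted from the reactant at its lowest located minimum, by 1.2 kcal/mol, both in electronic energy in the gas phase. In the second, set against B3LYP-D3(BJ)/def2-SVP, M06-2X/6-31G(d)//B3LYP-D3(BJ)/def2-SVP raises the barrier, counted from the reactant at its lowest located minimum, by 6.1 kcal/mol, both in electronic energy in the gas phase. In the third, set against B3LYP-D3(BJ)/def2-SVP, PBE0-D3(BJ)/def2-SVP//B3LYP-D3(BJ)/def2-SVP raises the barrier, counted from the reactant at its lowest located minimum, by 3.7 kcal/mol, both in electronic energy in the gas phase.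

One question remains: what does a surrounding continuum do to the saddle point? Here four treatments are at hand. In the first, going from the gas phase to a conductor-like polarizable continuum model of toluene at B3LYP-D3(BJ)/def2-SVP, in electronic energy, moves the barrier, counted from the reactant at its lowest located minimum, by 0.3 kcal/mol, which counts as about the same. In the second, going from the gas phase to the SMD (solvation model based on density) continuum model of toluene at B3LYP-D3(BJ)/def2-SVP, in electronic energy, moves the barrier, counted from the reactant at its lowest located minimum, by 0.9 kcal/mol, which counts as about the same. In the third, going from the gas phase to a conductor-like polarizable continuum model of acetonitrile at B3LYP-D3(BJ)/def2-SVP, in electronic energy, moves the barrier, counted from the reactant at its lowest located minimum, by 0.6 kcal/mol, which counts as about the same. In the fourth, going from the gas phase to the SMD (solvation model based on density) continuum model of acetonitrile at B3LYP-D3(BJ)/def2-SVP, in electronic energy, raises the barrier, counted from the reactant at its lowest located minimum, by 1.3 kcal/mol.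

And where does the step lead? The opening has a reaction energy of 2.2 kcal/mol in electronic energy between the minima at the two ends of the path at B3LYP-D3(BJ)/def2-SVP in the gas phase. It ends with a reaction energy of 8.9 kcal/mol in electronic energy between the minima at the two ends of the path at ωB97M-V/def2-TZVP//B3LYP-D3(BJ)/def2-SVP in the gas phase.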